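Bonds to make and break in `[H]/N=[C:9](/[OH:2])[CH:3](C)/[CH:1]=[N:4]/[H]>>C/[CH:3]=[CH:1]\[NH2:4].N=[C:9]=[O:2]`: N4-H2 forms, H2-O2 and C3-C9 break. This step is classed by the bonds that change in it: a hydrogen-nitrogen bond forms, a carbon-carbon bond breaks, a hydrogen-oxygen bond breaks, a carbon-carbon single bond becomes a double bond, a carbon-oxygen single bond becomes a double bond and a carbon-nitrogen double bond becomes a single bond; the other members are steps that start from one molecule, taken from a public data set and computed anew, that share this pattern. Membership goes by the changing bonds and by which of them share an atom, not by what else the molecule bears; the largest member has 10 non-hydrogen atoms. The reactant `[H]/[N:4]=[CH:1]/[CH:3](C)/[C:9]([OH:2])=N\[H]` is one open molecule built on the chain C1, C3, C9, with no ring in it. C3 is the middle carbon: it bears a methyl group and one hydrogen and has single bonds to both C1 and C9. C1 carries one hydrogen and is double-bonded to N4, and N4 carries one hydrogen of its own. C9 is the other end of the chain: it has a single bond to O2 and a double bond to a nitrogen bearing one hydrogen. O2 holds H2 as a hydroxyl group. At the saddle point the reacting atoms N4, H2, O2, C9, C3 and C1 form a ring of six. N4-C1 drops to a single bond and C1-C3 rises to a double bond, which gives `C/[CH:3]=[CH:1]\[NH2:4]`, with N4 now bearing two hydrogens, the former H2 one of them. C9-O2 rises to a double bond in `N=[C:9]=[O:2]`, where C9 has two double bonds, one to O2 and one to its nitrogen, and O2 bears no hydrogen. Counted from the minimum at the reactant end of the path: electronic energies, gas phase, geometries from B3LYP-D3(BJ)/def2-SVP throughout. Between B3LYP-D3(BJ)/def2-SVP and ωB97M-V/def2-TZVP this step's barrier moves by +4.5 kcal/mol: from 19.8 kcal/mol to 24.3 kcal/mol. The 31 steps of its class computed alike show +5.1 kcal/mol in the median for that change, eight of ten between +3.4 kcal/mol and +7.3 kcal/mol: this step lies inside that span. What carries over to a next step computed alike is the barrier at B3LYP-D3(BJ)/def2-SVP plus the class's median, with an allowance of 2.2 kcal/mol, as an estimate of the barrier at ωB97M-V/def2-TZVP: in the class itself that held for eight of ten or more of the steps. Left as it stands, this step's 19.8 kcal/mol at B3LYP-D3(BJ)/def2-SVP lies 4.5 kcal/mol from its barrier at ωB97M-V/def2-TZVP; once the median is added the distance is 0.6 kcal/mol (the sum: 24.9 kcal/mol): within the allowance. The 31 steps counted include this step.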